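I start with what is drawn. The reactant is `CN1C(=O)C1C(=O)O`, with labels `C[N:5]1[C:8](=O)[CH:6]1[C:9](=O)O`. N5, C8 and C6 make a ring of three atoms. N5 carries a methyl group. C8 is a carbonyl carbon inside the ring. C6 carries one hydrogen and the carboxylic acid group, whose carbon is C9. The product is `C[N:5]([CH:6]=[C:8]=O)[C:9](=O)O`. There the ring is gone. C9 now sits on N5, and C6 and C8 belong to a cumulated chain that ends in oxygen.

I list the changes and commit to them. N5-C9 forms. C6-C9 breaks. N5-C8 breaks. C6-C8 rises to a double bond. The acid group moves from carbon to the neighbouring nitrogen while the ring opens. The reacting atoms N5, C6, C8 and C9 form a ring of four atoms at the transition state.

What would one expect from the structures alone? The forecaster reasoned that the ring bond would loosen at the outset and free the lone pair on nitrogen. It reasoned that this lone pair would then reach the carbonyl carbon of the acid group. The new bond to nitrogen was expected to be made ahead of the loss of the carbon-carbon bond. The forecaster pictured a path in two stages through one transition state, with a ring-opening distortion expected to come ahead of the acyl transfer. The forecaster thought that breaking a carbon-carbon bond would cost energy, but that opening the small ring and the nucleophilic nitrogen should help. It guessed a transition state roughly midway along the bond changes.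

Now I walk the path. I need conventions before I go on. For the energies, what follows is electronic energy at B3LYP-D3(BJ)/def2-SVP in the gas phase wherever nothing else is named, with each barrier counted from the minimum at the reactant end of the path. For the bonds, bond orders are Wiberg bond orders in the IAO basis and charges are IAO charges.

I look at the start of the stretch, with my eye on where C9 stands relative to N5 and to C6. In the calculation, at 1% of the stretch of the path in which the bonds change the electronic energy at B3LYP-D3(BJ)/def2-SVP in the gas phase is 26.3 kcal/mol above the minimum at the reactant end of the path, with N5-C9 at 2.04 Å (bond order 0.12), C6-C9 at 1.48 Å (0.96), N5-C8 at 1.33 Å (1.14).

Next question: where is the top? The transition state lies at 31% of the stretch of the path in which the bonds change. I want the three bonds at that very place, and the computed path shows that at 31% of the stretch of the path in which the bonds change the electronic energy at B3LYP-D3(BJ)/def2-SVP in the gas phase is 55.7 kcal/mol above the minimum at the reactant end of the path, with N5-C9 at 1.52 Å (bond order 0.74), C6-C9 at 1.73 Å (0.56), N5-C8 at 1.52 Å (0.77). I set the new bond against the migrating group's old one: N5-C9 is further along than C6-C9 at the transition state. Against the ring bond, at the transition state, N5-C8 is less advanced than N5-C9. The guess that the ring opening would come ahead of the acyl transfer does not hold.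

How high is it? The climb comes out as a 55.7 kcal/mol barrier in electronic energy above the minimum at the reactant end of the path at B3LYP-D3(BJ)/def2-SVP in the gas phase. Right beside it stands a 52.4 kcal/mol barrier in electronic energy above the minimum at the reactant end of the path at ωB97M-V/def2-TZVP//B3LYP-D3(BJ)/def2-SVP in the gas phase. On the height: the blind forecast of 30.0 kcal/mol for the barrier in electronic energy above the minimum at the reactant end of the path at B3LYP-D3(BJ)/def2-SVP in the gas phase came out 25.7 kcal/mol too low.

I go on to the far end and check what remains of the two old bonds. There, at 100% of the stretch of the path in which the bonds change the electronic energy at B3LYP-D3(BJ)/def2-SVP in the gas phase is 0.2 kcal/mol below the minimum at the reactant end of the path, with N5-C9 at 1.40 Å (bond order 1.02), C6-C9 at 2.36 Å (0.02), N5-C8 at 2.24 Å (0.08).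

Now the remaining questions. As to the sequence of the acyl transfer, the blind forecast that N5-C9 would change before C6-C9 along the path has the numbers leaning in its favour: they put N5-C9 ahead, though not by enough on every measure for a firm call. The forecast that the path would run in two stages does not hold: the path has a single stage. Concerning the place of the top, the forecast that the transition state would be central holds: judged by how far the bond changes have come, the transition state is central.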